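`COC[C@@H]1[C@H](C(=O)OC)[C@@H:4]2[N:9]=[N:5][C@@:6]1(C)[N:7]=[N:2]2`

C6 carries a methyl group, and the ring carbon beside it carries the methoxymethyl group. C4 carries a hydrogen, and the ring carbon beside it carries the ester group. Two azo bridges, N9-N5 and N7-N2, tie C4 to C6. The step as drawn is `COC[C@@H]1[C@H](C(=O)OC)[C@@H:4]2[N:9]=[N:5][C@@:6]1(C)[N:7]=[N:2]2>>COC[C@@H]1[C@H](C(=O)OC)[CH:4]=[N:9][N:5]=[C:6]1C.[N:2]#[N:7]`. The step drawn here, read from left to right, is a retro-Diels-Alder loss of dinitrogen from the bicyclic adduct of an azine and an alkene.

Which bonds change? C6-N7 and N2-C4 break, and the N7-N2 bridge leaves as dinitrogen. C6-N5 and C4-N9 rise to a double bond, and N9-N5 drops to a single bond. What remains, `COC[C@H]1C(C)=NN=C[C@H]1C(=O)OC`, is a six-membered ring.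

What should this cost? The forecaster reasoned that the two bonds would break in one concerted event. It thought that flattening the remaining ring would bring relief to the bicyclic frame. The forecaster judged that both fragments would be well stabilised and that the extrusion should be very facile.

How much should the step release? The forecaster argued that the triple bond of dinitrogen would more than repay the two lost carbon-nitrogen single bonds. The two new carbon-nitrogen double bonds should add stabilisation through conjugation across N9-N5. The forecaster concluded that the products should lie strongly downhill of the reactant.

How high is the saddle point? Energies are given in electronic energy at ωB97M-V/def2-TZVP//B3LYP-D3(BJ)/def2-SVP in the gas phase, unless something else is named, and a barrier is counted from the reactant at its lowest located minimum. The step has a barrier in electronic energy above the reactant at its lowest located minimum at ωB97M-V/def2-TZVP//B3LYP-D3(BJ)/def2-SVP in the gas phase that comes to 13.7 kcal/mol. As to that height, the blind forecast of 13.0 kcal/mol for the barrier in electronic energy above the reactant at its lowest located minimum at ωB97M-V/def2-TZVP//B3LYP-D3(BJ)/def2-SVP in the gas phase was 0.7 kcal/mol too low, which counts as a hit.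

What do the vibrations of the molecule contribute? Zero-point energy is the vibrational energy that a molecule keeps even in its lowest vibrational state. With this term the step has a barrier in electronic energy with zero-point energy above the reactant at its lowest located minimum at ωB97M-V/def2-TZVP//B3LYP-D3(BJ)/def2-SVP in the gas phase that comes to 12.0 kcal/mol. Going from electronic energy to electronic energy with zero-point energy at B3LYP-D3(BJ)/def2-SVP in the gas phase lowers the barrier, counted from the reactant at its lowest located minimum, by 1.7 kcal/mol. Enthalpy comes next, with a barrier in enthalpy above the reactant at its lowest located minimum at ωB97M-V/def2-TZVP//B3LYP-D3(BJ)/def2-SVP in the gas phase that comes to 12.3 kcal/mol.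

What does free energy make of it? The calculation arrives at a barrier in free energy (harmonic, 1 atm) above the reactant at its lowest located minimum at ωB97M-V/def2-TZVP//B3LYP-D3(BJ)/def2-SVP in the gas phase that comes to 11.7 kcal/mol. Going from electronic energy to free energy (harmonic, 1 atm) at B3LYP-D3(BJ)/def2-SVP in the gas phase lowers the barrier, counted from the reactant at its lowest located minimum, by 2.0 kcal/mol. The treatment of the low modes brings a barrier in free energy (low modes after Grimme, 1 atm) above the reactant at its lowest located minimum at ωB97M-V/def2-TZVP//B3LYP-D3(BJ)/def2-SVP in the gas phase that comes to 11.6 kcal/mol. The standard state then brings a barrier in free energy (harmonic, 1 M) above the reactant at its lowest located minimum at ωB97M-V/def2-TZVP//B3LYP-D3(BJ)/def2-SVP in the gas phase that comes to 11.7 kcal/mol. With both changes in place the step has a barrier in free energy (low modes after Grimme, 1 M) above the reactant at its lowest located minimum at ωB97M-V/def2-TZVP//B3LYP-D3(BJ)/def2-SVP in the gas phase that comes to 11.6 kcal/mol.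

From where is the count taken? Every barrier so far starts from the reactant at its lowest located minimum. The path itself begins at a second starting point, with a barrier in electronic energy above the minimum at the reactant end of the path at ωB97M-V/def2-TZVP//B3LYP-D3(BJ)/def2-SVP in the gas phase that comes to 12.1 kcal/mol.

Where does the step lead? The path closes with a reaction energy of -40.8 kcal/mol in electronic energy between the minima at the two ends of the path at ωB97M-V/def2-TZVP//B3LYP-D3(BJ)/def2-SVP in the gas phase. The same path has a reaction energy of -38.4 kcal/mol in electronic energy between the minima at the two ends of the path at B3LYP-D3(BJ)/def2-SVP in the gas phase. The step carries a reaction energy of -38.7 kcal/mol in electronic energy between the separate, relaxed molecules of the two sides at ωB97M-V/def2-TZVP//B3LYP-D3(BJ)/def2-SVP in the gas phase. The blind forecast of -48.0 kcal/mol for the reaction energy in electronic energy between the separate, relaxed molecules of the two sides at ωB97M-V/def2-TZVP//B3LYP-D3(BJ)/def2-SVP in the gas phase was 9.3 kcal/mol too low.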